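`[H]/[N:5]=[C:3](\C)[CH:1]([NH:7]C)[CH2:4]C`

Look with me at the ring of six atoms that the reacting atoms form at the saddle point: H7, N7, C1, C4, C3 and N5. Here is the whole step, with labels: `[H]/[N:5]=[C:3](\C)[CH:1]([NH:7]C)[CH2:4]C>>C[C:3]([NH2:5])(/[CH:1]=[N:7]/C)[CH2:4]C`.

What do the drawn structures tell you? In the reactant `[H]/[N:5]=[C:3](\C)[CH:1]([CH2:4]C)[NH:7]C`, C1 carries the methylamino nitrogen N7, the ethyl group through C4, and the imine carbon C3. In the product `C[CH2:4][C:3](C)([NH2:5])/[CH:1]=[N:7]/C`, the ethyl group stands on C3. So C4-C1 breaks and C3-C4 forms. The hydrogen changes its place too: N7-H7 breaks and N5-H7 forms. What happens to the two carbon-nitrogen bonds? C1-N7 rises to a double bond, and C3-N5 drops to a single bond. You start with an imine next to an amine and you end with an imine next to an amine, with the two roles exchanged.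

Now the questions for you. How high is the saddle point above the reactant? And how does that number differ once other levels of theory are applied to the same optimised structures? Before any energy, you need the convention: what follows is electronic energy at B3LYP-D3(BJ)/def2-SVP in the gas phase wherever nothing else is named, with each barrier counted from the minimum at the reactant end of the path.

Start with the barrier itself: on the geometries optimised at B3LYP-D3(BJ)/def2-SVP, the saddle point's and those of the minima on both sides, the barrier in electronic energy above the minimum at the reactant end of the path in the gas phase comes to 54.0 kcal/mol at B3LYP-D3(BJ)/def2-SVP, 54.3 kcal/mol at B3LYP/def2-SVP and 58.2 kcal/mol at ωB97M-V/def2-TZVP.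

What does the dispersion term do here? The computed answer is that at B3LYP-D3(BJ)/def2-SVP, in electronic energy, the D3(BJ) dispersion term moves the barrier, counted from the minimum at the reactant end of the path, by 0.3 kcal/mol, which counts as about the same.

Then comes the remaining level, and going from B3LYP-D3(BJ)/def2-SVP to ωB97M-V/def2-TZVP//B3LYP-D3(BJ)/def2-SVP, in electronic energy in the gas phase, raises the barrier, counted from the minimum at the reactant end of the path, by 4.1 kcal/mol.

And where does the product lie against the reactant? At the geometry's own level the calculation finds a reaction energy in electronic energy between the minima at the two ends of the path at B3LYP-D3(BJ)/def2-SVP in the gas phase that comes to 1.5 kcal/mol. With the dispersion term left out you get a reaction energy in electronic energy between the minima at the two ends of the path at B3LYP/def2-SVP//B3LYP-D3(BJ)/def2-SVP in the gas phase that comes to 1.6 kcal/mol. For the third level the single points yield a reaction energy in electronic energy between the minima at the two ends of the path at ωB97M-V/def2-TZVP//B3LYP-D3(BJ)/def2-SVP in the gas phase that comes to 0.3 kcal/mol.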